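`CO[B:4](OC)[CH2:8][C:1](CC#N)=[O:2]`

The first thought on seeing the two structures would go to the boron atom B4 and its two methoxy groups. The reaction as drawn is `CO[B:4](OC)[CH2:8][C:1](CC#N)=[O:2]>>CO[B:4](OC)[O:2][C:1](CC#N)=[CH2:8]`. The step drawn here, read from left to right, is a 1,3-shift of boron from carbon to oxygen in an alpha-boryl ketone. On the left, B4 carries two methoxy groups and is bonded to the methylene carbon C8. C8 is joined to the carbonyl carbon C1, and C1 bears the carbonyl oxygen O2 and a cyanomethyl group. On the right, B4 is bonded to O2, and C1 is joined to C8 by a double bond, with C8 now a methylene end. At boron, B4-O2 forms and B4-C8 breaks. In the same step, C1-O2 drops to a single bond and C8-C1 rises to a double bond. The cyano group and the methoxy groups appear unchanged on both sides.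

What height of barrier should one expect from these structures alone? The forecaster reasoned that the two methoxy groups would donate into the empty boron orbital and leave B4 only a weak Lewis acid. It reasoned that the attack of O2 on B4 would therefore be less easy than at a more acidic boron. The forecaster thought that the cyanomethyl group would draw some electron density from O2 and make it a poorer donor toward boron. The forecaster judged that both effects would push the barrier upward. The forecaster reasoned that a much stronger boron-oxygen bond in place of a boron-carbon bond should drive the step forward. At the transition state, B4-C8 was expected to be stretched beyond its length in the reactant. B4-O2 should be partly formed there and still longer than its final length. The forecaster pictured B4, C8, C1 and O2 in one cyclic transition state. The forecaster argued that this cyclic geometry would force both partial bonds to a comparable stage of development. It concluded that the transition state would be central.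

The calculation takes up the lengths one bond at a time. For the bond that breaks, the optimised structures have B4-C8 at 1.60 Å at the reactant end of the path and B4-C8 at 1.87 Å at the transition state. The forecast of 2.05 Å for B4-C8 is 0.18 Å longer than the calculated value. For the bond that forms, the optimised structures have B4-O2 at 1.38 Å at the product end of the path and B4-O2 at 1.63 Å at the transition state. The forecast of 1.75 Å for B4-O2 is 0.12 Å longer than the calculated value and counts as a hit. The path runs in one stage.

The electronic description of the saddle point comes next. The charges are IAO charges and the bond orders are of Wiberg's kind, in the IAO basis, at B3LYP-D3(BJ)/def2-SVP. The two bonds at boron stand at a B4-O2 bond order of 0.59 at the transition state and a B4-C8 bond order of 0.51. The carbon skeleton and its oxygen show a C8-C1 bond order of 1.33 and a C1-O2 bond order of 1.35. At boron the calculation places B4 with a charge of 0.50 e at the reactant end of the path and B4 with a charge of 0.56 e at the transition state. The methylene carbon shows C8 with a charge of -0.46 e at the reactant end of the path and C8 with a charge of -0.44 e at the transition state. Measured against the two ends of the path, B4-O2 has covered 54% of the way to its product bond order, and B4-C8 has covered 44% of the way to its product bond order. The two forming and breaking bonds have made 49% of their change in bond order on average. On the place of the saddle point along the path, the blind forecast that the transition state would be central holds: the transition state is central.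

The energy of the step is the remaining question. Barriers are counted from the minimum at the reactant end of the path; unless something else is named they are given in electronic energy with zero-point energy, in the gas phase, at PBE0-D3(BJ)/def2-TZVP//B3LYP-D3(BJ)/def2-SVP. Between the two ends, the calculation arrives at a -10.3 kcal/mol reaction energy in electronic energy with zero-point energy between the minima at the two ends of the path at PBE0-D3(BJ)/def2-TZVP//B3LYP-D3(BJ)/def2-SVP in the gas phase. For the height of the barrier, keeping the structures of the saddle point and of the minima on both sides as B3LYP-D3(BJ)/def2-SVP gave them, the barrier in electronic energy with zero-point energy above the minimum at the reactant end of the path in the gas phase is 29.4 kcal/mol at B3LYP-D3(BJ)/def2-SVP, 26.6 kcal/mol at M06-2X/def2-TZVP, 26.3 kcal/mol at PBE0-D3(BJ)/def2-SVP, 29.7 kcal/mol at ωB97X-D/def2-TZVP and 27.3 kcal/mol at PBE0-D3(BJ)/def2-TZVP. The blind forecast of 26.0 kcal/mol for the barrier in electronic energy with zero-point energy above the minimum at the reactant end of the path at PBE0-D3(BJ)/def2-TZVP//B3LYP-D3(BJ)/def2-SVP in the gas phase lies 1.3 kcal/mol under the calculated value and counts as a hit.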